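Start with the bonds, read off the drawn step: `COC(OC)[N+:9]([C-:1](C)[CH:8]=[CH2:6])=[CH2:3]>>COC(OC)[N:9]1[C:1](C)=[CH:8][CH2:6][CH2:3]1`. One new bond has to be made, C3-C6, joining the methylene end on nitrogen to the methylene end of the vinyl group. The drawing shows no bond that breaks. Around the new bond the connections rearrange: N9-C3 drops to a single bond, C8-C6 drops to a single bond, and C1-C8 rises to a double bond.

On the left, N9 carries the formal plus charge and C1 the formal minus charge, with a methyl group and the vinyl group on C1 and a dimethoxymethyl group on N9. On the right, both charges are gone, and N9, C1, C8, C6 and C3 make a five-membered ring. The methyl and dimethoxymethyl groups ride along unchanged as drawn. The step drawn here, read from left to right, is a 1,5-electrocyclisation of a C-vinyl azomethine ylide.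

Anyone planning around this ring closure has a few plain questions. How high is the climb to make C3-C6? How much does that height depend on the level of theory? How much energy comes out on the way to the ring?

The saddle point and the minima on both sides were optimised at B3LYP-D3(BJ)/def2-SVP. Every other level named below is a single point on those geometries.

The setting, unless another is named: electronic energy, B3LYP-D3(BJ)/def2-SVP, the gas phase, with a barrier measured from the reactant at its lowest located minimum. The climb to the saddle point comes to an 8.0 kcal/mol barrier at B3LYP-D3(BJ)/def2-SVP in the gas phase, in electronic energy, above the reactant at its lowest located minimum. A single point with a second functional on the same basis set brings a 6.9 kcal/mol barrier at PBE0-D3(BJ)/def2-SVP//B3LYP-D3(BJ)/def2-SVP in the gas phase, in electronic energy, above the reactant at its lowest located minimum. The remaining two single points share one functional and differ in basis set. The first of this pair gives the ring closure a 5.9 kcal/mol barrier at M06-2X/6-31G(d)//B3LYP-D3(BJ)/def2-SVP in the gas phase, in electronic energy, above the reactant at its lowest located minimum. The second of the pair gives it a 6.4 kcal/mol barrier at M06-2X/6-311+G(d,p)//B3LYP-D3(BJ)/def2-SVP in the gas phase, in electronic energy, above the reactant at its lowest located minimum.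

Now the energy of the ring closure as a whole. Taking the levels in the same order, the step starts with a -44.8 kcal/mol reaction energy at B3LYP-D3(BJ)/def2-SVP in the gas phase, in electronic energy, between the reactant and the product, each at its lowest located minimum. Next comes a -50.9 kcal/mol reaction energy at PBE0-D3(BJ)/def2-SVP//B3LYP-D3(BJ)/def2-SVP in the gas phase, in electronic energy, between the reactant and the product, each at its lowest located minimum. The pair sharing one functional then has a -53.3 kcal/mol reaction energy at M06-2X/6-31G(d)//B3LYP-D3(BJ)/def2-SVP in the gas phase, in electronic energy, between the reactant and the product, each at its lowest located minimum. Its second member has a -50.2 kcal/mol reaction energy at M06-2X/6-311+G(d,p)//B3LYP-D3(BJ)/def2-SVP in the gas phase, in electronic energy, between the reactant and the product, each at its lowest located minimum.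

What separates the barriers of that pair from the barrier at the level that supplied the geometries? Going from B3LYP-D3(BJ)/def2-SVP to M06-2X/6-31G(d)//B3LYP-D3(BJ)/def2-SVP, in electronic energy in the gas phase, lowers the barrier, counted from the reactant at its lowest located minimum, by 2.1 kcal/mol. For the other basis set of the pair, going from B3LYP-D3(BJ)/def2-SVP to M06-2X/6-311+G(d,p)//B3LYP-D3(BJ)/def2-SVP, in electronic energy in the gas phase, lowers the barrier, counted from the reactant at its lowest located minimum, by 1.6 kcal/mol.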